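`N#C[C:4]([CH:2]=[CH2:3])=[CH2:6].C[C:8](c1ccccc1)=[S:5]>>C[C@@:8]1(c2ccccc2)[CH2:3][CH:2]=[C:4](C#N)[CH2:6][S:5]1`

`N#C[C:4]([CH:2]=[CH2:3])=[CH2:6].C[C:8](C1CC1)=[S:5]>>C[C@:8]1(C2CC2)[CH2:3][CH:2]=[C:4](C#N)[CH2:6][S:5]1`

Read from left to right, both reactions drawn here are of one class: each is a hetero-Diels-Alder reaction of a diene with a thiocarbonyl compound.

One swap separates the two drawings: the group on C8 is a phenyl ring in the phenyl member and a cyclopropyl ring in the cyclopropyl member. Everything else is shared. The diene is the same molecule in both, a four-carbon chain running C3, C2, C4, C6, with double bonds at C3-C2 and C4-C6 and a cyano group on C4. The thiocarbonyl partner has C8 double-bonded to S5, and C8 also carries a methyl group plus the varied group.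

Bond changes, once for both members: C3-C8 forms and C6-S5 forms, tying the two ends of the diene to the two atoms of the thiocarbonyl unit. No link between atoms is lost outright in the drawing. C8-S5, C3-C2 and C4-C6 each drop to a single bond, and C2-C4 rises to a double bond.

Note the position: the varied group stands directly on C8, a reacting atom and one end of the new C3-C8 bond. In each product C8 has four single bonds and is a stereocentre.

Products: each is a ring of six atoms, one sulfur and five carbons, running S5, C8, C3, C2, C4, C6 and back to S5. C3 and C6 are ring methylene groups, and the cyano group stays on C4.

No lower barrier is named where the two lie within 1.0 kcal/mol; both members' barriers are counted from the separated molecules; each structure is the one optimised in the gas phase, with the solvent model added by a single-point calculation; all barriers here are electronic energies from one level, B3LYP-D3(BJ)/def2-SVP.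

The phenyl member comes to a barrier of 5.1 kcal/mol in the gas phase, the cyclopropyl member to one of 8.1 kcal/mol: the two lie 3.0 kcal/mol apart, and the phenyl member has the lower barrier.

In a conductor-like polarizable continuum model of toluene the calculation gives 5.4 kcal/mol for the phenyl member and 8.4 kcal/mol for the cyclopropyl member: the two lie 3.0 kcal/mol apart, and the phenyl member has the lower barrier.

With the change of medium the phenyl member's barrier moves by +0.3 kcal/mol and the cyclopropyl member's by +0.3 kcal/mol: taken as the cyclopropyl member's barrier less the phenyl member's, the gap is +3.0 kcal/mol before the change and after, the same to the tenth.

Taking the counted pairs of the class together, 80 pairs of 107 reactions, the same change of medium moves a barrier by 0.4 kcal/mol in the median and a pair's gap by 0.2 kcal/mol, sizes without sign; eight of ten gaps move by 0.4 kcal/mol or less; taken over the 57 pairs whose gap is called in the gas phase: the same order in the conductor-like model of toluene in 57, the other order in none, too close to call in none; this pair is one of those counted.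

If a further pair of this class is in question, the gap in the gas phase stands for the gap in the conductor-like model of toluene, give or take 0.4 kcal/mol in eight cases of ten; the barriers themselves move at least twice as far: 0.4 kcal/mol in the median against 0.2 kcal/mol; how true the continuum model is lies outside these numbers.

Worked on this pair: a move of 0.0 kcal/mol, within the allowance of 0.4 kcal/mol; the phenyl member has the lower barrier in the gas phase and in the conductor-like model of toluene alike: the order holds.

How often such an estimate holds was counted on some computed cases of the class; for further cases it may hold less often.

The gas-phase barriers are better taken from ωB97M-V/def2-TZVP, which on the same geometries gives 13.2 kcal/mol for the phenyl member and 14.8 kcal/mol for the cyclopropyl member.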